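Which bonds change in `[CH:1]#[N+:8][NH-:7].CO/[CH:3]=[CH:4]/C>>CO[C@H:3]1[NH:7][N:8]=[CH:1][C@@H:4]1C`, and how do the two sides of this step compare?

Two bonds have to be made, C1-C4 and N7-C3. As drawn, from left to right, this step is a 1,3-dipolar cycloaddition of a nitrile imine to an alkene. On the left stand two molecules. The nitrile imine is a chain of three heavy atoms: C1 bears one hydrogen and a triple bond to N8, N8 carries a formal plus charge, and N7, with one hydrogen, carries a formal minus charge. The alkene is an enol ether with a methoxy group on C3 and a methyl group on C4, the two groups drawn trans across the C3-C4 double bond. On the right stands one molecule, a pyrazoline: a ring of five atoms closed by the two new bonds, with a formal charge on none of its atoms. Of the old bonds, none is lost outright: C3-C4 drops to a single bond, and C1-N8 goes from triple to double. Both C3 and C4 are drawn as stereocentres in the product.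

Geometries, harmonic frequencies and energies are all computed at B3LYP-D3(BJ)/def2-SVP in the gas phase; the two reaction energies told here are taken between the separate, relaxed molecules of the two sides, as the product side's energy less the reactant side's; throughout this class two molecules become one; free energies are for ideal gases at 298.15 K, each species at 1 atm. For this step the calculation gives a reaction energy of -62.8 kcal/mol in electronic energy and of -44.0 kcal/mol in free energy: its correction is +18.8 kcal/mol. The entropy term alone comes to +14.5 kcal/mol: the product is one molecule where two moved and turned freely, and that motion is now vibration; the remaining +4.3 kcal/mol of the correction comes from zero-point energy and thermal enthalpy. Leaving the class aside and counting all 22,021 computed steps in which two molecules become one, none larger than 28 non-hydrogen atoms, +18.1 kcal/mol is the median correction, and from +16.1 kcal/mol to +19.7 kcal/mol lie four in five; for a step whose class is not counted, that gives: electronic reaction energy plus 18.1 kcal/mol, margin 2.0 kcal/mol. That margin comes from the classes counted, most of them cycloadditions, and does not hold for every class: many steps that join two molecules add only about 15 kcal/mol. Narrowed to this class (324 counted steps) the median correction is +19.0 kcal/mol and four in five fall between +18.1 kcal/mol and +20.4 kcal/mol; this step lies inside that range. The reaction energy in free energy of a further step of this class is estimated by its electronic reaction energy plus 19.0 kcal/mol, the margin being 1.4 kcal/mol, that range's farthest reach from its median; what the margin covers is the correction's spread, not the error of a reaction energy. For this step the count of molecules alone leads to -44.7 kcal/mol, the calculation to -44.0 kcal/mol: a gap of 0.7 kcal/mol, inside the count's margin of 2.0 kcal/mol. Worked with the class's median, -62.8 kcal/mol plus 19.0 kcal/mol comes to -43.8 kcal/mol, 0.2 kcal/mol from the computed -44.0 kcal/mol, inside the class's margin of 1.4 kcal/mol; of the two the class's rule lands nearer.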